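Study notes on one cycloaddition step, forecast side by side with calculation. The forecaster could see the structures, the bonds that change, the level, the medium and what was being asked, and it could see no number from the calculation: no energy, no length, no charge.

Here is the reaction as drawn: `CC(C)/[CH:1]=[S+:7]/[O-:6].C[C:5](C=O)=[CH2:9]>>CC(C)[C@@H:1]1[S:7][O:6][CH2:9][C@@:5]1(C)C=O`.

The step drawn here, read from left to right, is a 1,3-dipolar cycloaddition of a sulfine (a thiocarbonyl oxide) to an alkene.

Partner A is `CC(C)/[CH:1]=[S+:7]/[O-:6]`, which bears C1, O6 and S7, and partner B is `[CH2:9]=[C:5](C)C=O`, which bears C5 and C9. Reading the drawing: S7 sits between C1 and O6, with a formal plus on S7 and a formal minus on O6, and C1 carries the isopropyl group and one hydrogen. In partner B, C9 is the methylene end of the alkene, and C5 carries the methyl group and the formyl group. Two bonds form, C1-C5 and O6-C9, while C1-S7 and C5-C9 each drop to a single bond. In the drawn product a ring of five atoms runs C1, S7, O6, C9, C5, the formal charges are gone, and C5 is a quaternary carbon.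

The forecaster reasoned that the formyl group would draw density mainly from C9 and make it the electrophilic end. The forecaster expected the negatively charged O6 to reach toward that carbon, which should leave O6-C9 the shorter forming bond at the saddle point. The forecaster expected C1-C5 to stay long because substituents at both ends and a weaker electronic drive should hold it back. For the barrier, the forecaster reasoned that the enthalpic cost from a preformed complex would stay small for so reactive a dipole. It argued that organising the two partners into a cyclic geometry would add a free-energy penalty on top. The forecaster concluded that one long forming bond, one moderately short one and little distortion of either partner would place the saddle point early on the path.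

Now the calculation. The path runs in one stage. The saddle point is the exo one, with the formyl group s-trans to the C5-C9 double bond, and its reacting atoms form a ring of five atoms.

Start with the carbon-carbon contact, where the optimised structure has a C1-C5 distance of 2.45 Å at the transition state. The forecast of 2.35 Å for C1-C5 is 0.10 Å shorter than the calculated value and counts as a hit.

The carbon-oxygen contact comes in with an O6-C9 distance of 1.88 Å. The forecast of 2.05 Å for O6-C9 is 0.17 Å longer than the calculated value.

For scale, the finished ring has a C1-C5 distance of 1.56 Å at the product end of the path and an O6-C9 distance of 1.42 Å.

Next, the electronic side of the same geometry. By bond order is meant the Wiberg bond order in the IAO basis, by charge the IAO charge, at B3LYP-D3(BJ)/def2-SVP. The two new contacts carry a C1-C5 bond order of 0.27 at the transition state and an O6-C9 bond order of 0.49. The bonds already present in the partners carry a C1-S7 bond order of 1.36, a C5-C9 bond order of 1.35 and an S7-O6 bond order of 1.07. The step has a synchronicity of 0.72 at the transition state. C1-C5 stands at 28% of its change in bond order at the transition state, and O6-C9 stands at 49% of its change in bond order. On average the two forming bonds stand at 39% of their change in bond order.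

The blind forecast that the transition state would be early holds: this is an early transition state.

Charge flow between the partners is next: partner A has given up 0.04 e of charge at the transition state, and partner B has taken up 0.04 e of charge at the transition state.

Energies from here on. The level is ωB97M-V/def2-TZVP//B3LYP-D3(BJ)/def2-SVP in the gas phase and the energies are given in free energy (harmonic, 1 atm), unless something else is named; a barrier is counted from the complex of the two partners. On the frontier orbitals, the gap from the HOMO of partner A to the LUMO of partner B at B3LYP-D3(BJ)/def2-SVP, 4.9 eV, is smaller than the gap from the HOMO of partner B to the LUMO of partner A at B3LYP-D3(BJ)/def2-SVP, 5.2 eV. For the cost of reaching the saddle-point geometry, the electronic distortion energy of partner A at B3LYP-D3(BJ)/def2-SVP in the gas phase, 13.5 kcal/mol, is larger than that of partner B, 10.7 kcal/mol. Against that stands an electronic interaction energy of -19.6 kcal/mol between the two distorted partners at the transition state at B3LYP-D3(BJ)/def2-SVP in the gas phase.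

Over the whole step the calculation has a reaction energy of -14.7 kcal/mol in free energy (harmonic, 1 atm) between the minima at the two ends of the path at ωB97M-V/def2-TZVP//B3LYP-D3(BJ)/def2-SVP in the gas phase.

Last comes the climb itself: the barrier in free energy (harmonic, 1 atm) above the complex of the two partners in the gas phase, always with the saddle point and the minima on both sides as optimised at B3LYP-D3(BJ)/def2-SVP, comes to 16.9 kcal/mol at B3LYP-D3(BJ)/def2-SVP, 25.3 kcal/mol at M06-2X/def2-TZVP, 21.6 kcal/mol at PBE0-D3(BJ)/def2-TZVP, 27.6 kcal/mol at ωB97X-D/def2-TZVP and 25.8 kcal/mol at ωB97M-V/def2-TZVP.

The blind forecast of 22.0 kcal/mol for the barrier in free energy (harmonic, 1 atm) above the complex of the two partners at ωB97M-V/def2-TZVP//B3LYP-D3(BJ)/def2-SVP in the gas phase lies 3.8 kcal/mol under the calculated value.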